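Let us start with what the drawing shows. The reactant is `O[C:3]#[C:2][CH2:7][O:1]O`. C7 is a methylene carbon, joined on one side to C2 and on the other to O1, and O1 is the inner oxygen of a hydroperoxy group. C2 and C3 share the triple bond, and C3 carries a hydroxyl group. The product is `O[C:3](=[C:2]=[CH2:7])[O:1]O`, where the hydroperoxy group sits on C3 next to that hydroxyl group and C7 is a terminal methylene end.

Which bonds have to change for that? C7-O1 breaks. O1-C3 forms. C3-C2 drops to a double bond, and C7-C2 rises to a double bond. The reacting atoms O1, C7, C2 and C3 close a ring of four atoms at the transition state.

Now, what would one say from the structures alone? The forecaster reasoned that a migrating oxygen bridging both carbon ends across so small a ring should pay heavily for it. It thought the hydroxyl group on C3 would ease this somewhat by feeding electron density toward the carbon chain. The forecaster argued that C3 should become receptive only once the pi system shifts, so it expected the breaking of C7-O1 to come before the making of O1-C3. The forecaster pictured the carbon skeleton at the saddle point midway between the two ends, so the transition state should be central. It expected a single passage, in which no second phase would appear.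

Let us walk the path and fix our conventions as we go. For the energies, unless something else is named, an energy here is an electronic energy at B3LYP-D3(BJ)/def2-SVP in the gas phase, and a barrier is counted from the minimum at the reactant end of the path. For the bonds, bond orders are Wiberg bond orders in the IAO basis and charges are IAO charges.

The place to stop is the top of the profile, and what we want to see there is how O1 stands between its two carbon partners. In the calculation, 39% into the stretch of the path in which the bonds change, the electronic energy at B3LYP-D3(BJ)/def2-SVP in the gas phase stands at 52.0 kcal/mol above the minimum at the reactant end of the path; O1-C3 is 2.00 Å long (bond order 0.36), C7-O1 is 2.05 Å long (0.43). As for the location of the saddle point, the transition state lies at 39% of the stretch of the path in which the bonds change. The climb comes out as a barrier of 52.0 kcal/mol in electronic energy above the minimum at the reactant end of the path at B3LYP-D3(BJ)/def2-SVP in the gas phase. A single-point energy on the same geometries yields a barrier of 56.2 kcal/mol in electronic energy above the minimum at the reactant end of the path at ωB97M-V/def2-TZVP//B3LYP-D3(BJ)/def2-SVP in the gas phase.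

From here we follow O1 over to the product side and ask what is left of its old contact with C7 and what its bond to C3 looks like at the end of the stretch. There, 99% into the stretch of the path in which the bonds change, the electronic energy at B3LYP-D3(BJ)/def2-SVP in the gas phase stands at 12.2 kcal/mol above the minimum at the reactant end of the path; O1-C3 is 1.45 Å long (bond order 0.91), C7-O1 is 2.70 Å long (0.04).

With the path in front of us we can go through the open questions one at a time. On the height of the climb, the blind forecast of 42.0 kcal/mol for the barrier in electronic energy above the minimum at the reactant end of the path at B3LYP-D3(BJ)/def2-SVP in the gas phase came out 10.0 kcal/mol too low. Regarding where the saddle point sits, the blind forecast that the transition state would be central holds: judged by how far the bond changes have come, the transition state is central. The forecast that the path would run in one stage holds: along the path the bonds change in one stage. That leaves the sequence of the two bonds to O1: the forecast that C7-O1 would change before O1-C3 along the path has the numbers leaning its way: the bond orders at the transition state put C7-O1 ahead, though the lead is not wide enough on every measure for a firm call.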